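`Cl[C:9]#[N+:4][N-:6]c1ccccc1.c1coc([C:7]#[CH:2])n1>>Cl[c:9]1[n:4][n:6](-c2ccccc2)[c:7](-c2ncco2)[cH:2]1`

`Cl[C:9]#[N+:4][N-:6]c1ccccc1.Fc1c(F)c(F)c([C:7]#[CH:2])c(F)c1F>>Fc1c(F)c(F)c(-[c:7]2[n:6](-c3ccccc3)[n:4][c:9](Cl)[cH:2]2)c(F)c1F`

The two reactions shown share their class: either one, taken from left to right as drawn, is a 1,3-dipolar cycloaddition of a nitrile imine to an alkyne.

Both reactions start from the same nitrile imine: chlorine on C9, C9 triple-bonded to N4, a plus charge on N4, and a minus charge on N6, which also carries the phenyl ring. The other molecule on each left-hand side is a terminal alkyne, with C7 triple-bonded to C2 and a hydrogen on C2. Each right-hand side is a single molecule, built around a five-membered ring of C9, N4, N6, C7 and C2, with the formal charges on N4 and N6 gone. The right-hand side has two bonds that the left-hand side lacks: C9-C2 forms and N6-C7 forms. Neither C9-N4 nor C2-C7 is a triple bond any more; each is now a ring bond.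

The one change from member to member is the group on C7. In the oxazol-2-yl member it is an oxazole ring, joined through the carbon between its oxygen and its nitrogen. In the pentafluorophenyl member it is a benzene ring with fluorine on all five remaining positions. On the left-hand side this group sits on the alkyne carbon C7, and on the right-hand side on the ring carbon C7. C7 is an end of the new bond N6-C7, so the group stands directly on an atom whose bonds change.

The structures of reactants and products were optimised once, in the gas phase, and both media use them; the reaction energies compared are electronic ones, from the single level B3LYP-D3(BJ)/def2-SVP; both reaction energies are defined alike: the difference between the separate, relaxed molecules of the two sides, with the left-hand side subtracted; reaction energies are ranked with their signs, the more negative being the lower, and not ranked at 1.0 kcal/mol or less apart. In the gas phase the reaction energy of the oxazol-2-yl member is -113.7 kcal/mol and that of the pentafluorophenyl member -112.4 kcal/mol: a difference of 1.3 kcal/mol, and the oxazol-2-yl member lies lower. For the reaction energy in a conductor-like polarizable continuum model of acetonitrile the calculation returns -112.1 kcal/mol for the oxazol-2-yl member and -111.9 kcal/mol for the pentafluorophenyl member: too close to call, the difference being 0.2 kcal/mol. The difference, the pentafluorophenyl member's reaction energy less the oxazol-2-yl member's, is itself a reaction energy: that of a formal exchange, the pentafluorophenyl member's reaction run forwards and the oxazol-2-yl member's run backwards. Between the gas phase and the conductor-like model of acetonitrile the shifts in reaction energy are +1.6 kcal/mol for the oxazol-2-yl member, +0.5 kcal/mol for the pentafluorophenyl member; that takes the difference from +1.3 kcal/mol to +0.2 kcal/mol: a change of 1.1 kcal/mol. For this class the count runs over 114 pairs, which draw on 136 reactions: one reaction energy shifts by 1.3 kcal/mol and a pair's difference by 0.6 kcal/mol (median sizes); in eight pairs out of ten the difference changes by 1.2 kcal/mol at most; of 87 pairs with a lower member in the gas phase, that member is still the lower in the conductor-like model of acetonitrile in 80, the other one in none, and the call is too close in 7; that count includes this pair. On a further pair from this class, no correction is applied: the difference in the gas phase is taken over in the conductor-like model of acetonitrile, and eight times out of ten that misses by 1.2 kcal/mol or less; the ranking is kept in 80 of 87 ranked pairs; single reaction energies are shifted at least twice as much, 1.3 kcal/mol against 0.6 kcal/mol in the median; the 1.2 kcal/mol reflects how the differences scatter, not how accurate the continuum model is. This pair's own difference changes by 1.1 kcal/mol between the two settings, within the rule's 1.2 kcal/mol; in the gas phase the lower reaction energy belongs to the oxazol-2-yl member; in the conductor-like model of acetonitrile the call is too close.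

How often such an estimate holds was counted on some computed cases of the class; for further cases it may hold less often.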